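`CC/[CH:4]=[CH:1]/[CH:5]=[CH2:2].N#C/[CH:7]=[CH:9]\C#N`

Take six atoms and walk round them: C2, C5, C1 and C4 of the diene `CC/[CH:4]=[CH:1]/[CH:5]=[CH2:2]`, then C9 and C7 of the alkene `N#C/[CH:7]=[CH:9]\C#N`. These atoms form the ring in which every change takes place. Before anything else, it pays to be strict about what the structures really show. The ethyl group stands on C4, C2 is the methylene end of the diene, and C7 and C9 each carry a cyano group. Which bonds have to change? C2-C7 forms and C4-C9 forms. C7-C9 drops to a single bond, and C2-C5 and C1-C4 each drop to a single bond as well. C5-C1 rises to a double bond. Written out, the whole change is `CC/[CH:4]=[CH:1]/[CH:5]=[CH2:2].N#C/[CH:7]=[CH:9]\C#N>>CC[C@H:4]1[CH:1]=[CH:5][CH2:2][C@@H:7](C#N)[C@H:9]1C#N`.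

Is there a fork at all, when both paths make the same two bonds? There is, and it goes by name. The endo path ends at `CC[C@H:4]1[CH:1]=[CH:5][CH2:2][C@@H:7](C#N)[C@H:9]1C#N`, and the exo path ends at `CC[C@H:4]1[CH:1]=[CH:5][CH2:2][C@H:7](C#N)[C@@H:9]1C#N`. Read atom by atom, the two drawn products share their configuration at C4 and part at C7 and C9. Two bonds, two names, one diene, one alkene: what has to be known now? How high does each transition state lie? How wide is the gap between the two? Does anything at the saddle points tell the paths apart? What does each path come to at its product?

Heights come first, and they need a convention. Energies are given in electronic energy at ωB97M-V/def2-TZVP//B3LYP-D3(BJ)/def2-SVP in the gas phase, unless something else is named, and a barrier is counted from the separated molecules. Both paths set out from the same pair of molecules. For the two saddle points, the barrier in electronic energy above the separated molecules at ωB97M-V/def2-TZVP//B3LYP-D3(BJ)/def2-SVP in the gas phase on the exo path, 15.6 kcal/mol, and that on the endo path, 15.3 kcal/mol, are about the same. How wide is the gap, exactly? The barrier in electronic energy above the separated molecules at ωB97M-V/def2-TZVP//B3LYP-D3(BJ)/def2-SVP in the gas phase of the endo path and that of the exo path lie 0.3 kcal/mol apart, which counts as about the same. Can a verdict stand on a gap of that size? The endo path and the exo path lie too close to name a winner.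

That leaves the saddle points themselves, and a sceptic wants the yardstick named before reading anything off them: the bond orders are of Wiberg's kind, in the IAO basis and the charges are IAO charges, at B3LYP-D3(BJ)/def2-SVP. Where does each transition state sit on its path? In the optimised structures, the transition state is early in both paths. Do the new bonds, or the atoms at their ends, separate the endo structure from the exo structure? Across the two saddle points, the two paths are about the same in the share of its change in bond order that C2-C7 has made, the share of its change in bond order that C4-C9 has made, the charge on C2, the charge on C4, the charge on C7 and the charge on C9, all at the transition state. What still differs in the drawn structures is the configuration at C7 and C9.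

And once the ring has closed? The reaction energy in electronic energy between the separate, relaxed molecules of the two sides at ωB97M-V/def2-TZVP//B3LYP-D3(BJ)/def2-SVP in the gas phase on the exo path, -48.4 kcal/mol, and that on the endo path, -49.1 kcal/mol, are about the same. One check remains: how do the two barriers look by the method that supplied the geometries? The barrier in electronic energy above the separated molecules at B3LYP-D3(BJ)/def2-SVP in the gas phase on the exo path, 9.9 kcal/mol, and that on the endo path, 9.8 kcal/mol, are about the same.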